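`COc1cccc[n:2]1.C/C=C/[CH2:9][Cl:6]`

The ring of the first partner carries a methoxy group on the carbon next to its ring nitrogen N2, and no other group sits on that ring. In the second partner, the chlorine Cl6 sits on the methylene carbon C9, and C9 is joined directly to a carbon-carbon double bond. The step under discussion is `COc1cccc[n:2]1.C/C=C/[CH2:9][Cl:6]>>C/C=C/[CH2:9][n+:2]1ccccc1OC.[Cl-:6]`. Here N2-C9 forms and C9-Cl6 breaks. Both reactants are neutral; the products are a cation, with the positive charge drawn on N2, and a chloride ion. The step drawn here, read from left to right, is a Menshutkin-type alkylation of an azine at nitrogen by an alkyl halide.

From the structures one would expect N2 to attack C9 from the side opposite Cl6. The forecaster reasoned that the two bond changes would then be coupled in a single event, with no intermediate on the way. The double bond next to C9 was expected to lower the barrier through conjugation. The forecaster assumed that the methoxy group, by feeding electron density into the ring, would make N2 a better nucleophile (probably a mistake, as the group's inductive pull next to the nitrogen makes N2 a poorer one), but that it would also stand in the way of the attack. On that assumption the forecaster concluded that the donation and the hindrance would partly cancel. The forecaster expected the polar medium to favour the separating charges, and it expected chloride to leave readily. C9-Cl6 should therefore change ahead of N2-C9 along the path, and the transition state should be central. From all this the forecaster guessed a value for the barrier.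

The path from the reactant end to the product end comes next. Barriers are counted from the complex of the two partners; unless something else is named they are given in electronic energy, in a conductor-like polarizable continuum model of acetonitrile, at B3LYP-D3(BJ)/ma-def2-SVP (with p functions on hydrogen); the geometries were optimised in that medium too. By bond order is meant the Wiberg bond order in the IAO basis.

The distances to look at are those around C9: 4% into the stretch of the path in which the bonds change, the electronic energy at B3LYP-D3(BJ)/ma-def2-SVP (with p functions on hydrogen) in a conductor-like polarizable continuum model of acetonitrile stands at 6.4 kcal/mol above the complex of the two partners; N2-C9 is 2.76 Å long (bond order 0.03), C9-Cl6 is 1.99 Å long (0.80). Where on this stretch does the transition state lie? The transition state lies at 43% of the stretch of the path in which the bonds change. The blind forecast that the transition state would be central holds: judged by how far the bond changes have come at the transition state, 42% on average (under 40% early, over 60% late), the transition state is central; the per cent of the stretch says where it lies on the way, which is another measure.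

The height of the transition state comes out as a 21.7 kcal/mol barrier in electronic energy above the complex of the two partners at ωB97M-V/def2-TZVP//B3LYP-D3(BJ)/ma-def2-SVP (with p functions on hydrogen) in a conductor-like polarizable continuum model of acetonitrile. The path itself has a 12.9 kcal/mol barrier in electronic energy above the complex of the two partners at B3LYP-D3(BJ)/ma-def2-SVP (with p functions on hydrogen) in a conductor-like polarizable continuum model of acetonitrile. The blind forecast of 22.0 kcal/mol for the barrier in electronic energy above the complex of the two partners at B3LYP-D3(BJ)/ma-def2-SVP (with p functions on hydrogen) in a conductor-like polarizable continuum model of acetonitrile came out 9.1 kcal/mol too high.

Do the two bonds change together or one after the other? C9-Cl6 reaches half of its change at 34% of the stretch of the path in which the bonds change, and N2-C9 reaches half of its change at 67% of that stretch. The blind forecast that C9-Cl6 would change before N2-C9 along the path holds: along the path N2-C9 lags behind C9-Cl6. As for the form of the path as a whole, the forecast that the path would run in one stage holds: along the path the bonds change in one stage.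

Beyond the transition state, the atom to watch is N2: 75% into the stretch of the path in which the bonds change, the electronic energy at B3LYP-D3(BJ)/ma-def2-SVP (with p functions on hydrogen) in a conductor-like polarizable continuum model of acetonitrile stands at 6.8 kcal/mol above the complex of the two partners; N2-C9 is 1.95 Å long (bond order 0.56), C9-Cl6 is 2.85 Å long (0.09). The point at 75% of that stretch is not the path's end: its energy stands 25.5 kcal/mol above the minimum at the product end of the path. The calculation gives a reaction energy of -18.7 kcal/mol in electronic energy between the minima at the two ends of the path at B3LYP-D3(BJ)/ma-def2-SVP (with p functions on hydrogen) in a conductor-like polarizable continuum model of acetonitrile.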